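`CC[C:9](C)=[N+:6]=[N-:5].c1coc(C[C:8]#[CH:7])n1`

C9 of the diazo compound `CC[C:9](C)=[N+:6]=[N-:5]` carries a methyl group and an ethyl group, and it is doubly bonded to N6, which bears the formal positive charge; N5, the terminal nitrogen, bears the formal negative charge. In the alkyne `c1coc(C[C:8]#[CH:7])n1` the triple bond runs between C7 and C8. C7 is the terminal carbon and carries one hydrogen. C8 carries a methylene group, and that methylene group links the triple bond to a ring. The ring has five atoms, with one oxygen and one nitrogen among them, and the methylene group is attached to the carbon that stands between those two.

Written out with its labels, the step runs `CC[C:9](C)=[N+:6]=[N-:5].c1coc(C[C:8]#[CH:7])n1>>CC[C@:9]1(C)[N:6]=[N:5][C:8](Cc2ncco2)=[CH:7]1`. As drawn, from left to right, this step is a 1,3-dipolar cycloaddition of a diazo compound to an alkyne.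

Two bonds form, C9-C7 and N5-C8. In the drawn product C9-N6 is a single bond and C7-C8 is a double bond, with C7 still carrying its hydrogen. C9 keeps the methyl and ethyl groups, and C8 keeps the methylene group with its ring. N6 and N5 stand next to each other in the new ring, which consists of C9, N6, N5, C8 and C7.

Along the computed path, energies are given in electronic energy at B3LYP-D3(BJ)/def2-SVP in the gas phase and a barrier is counted from the complex of the two partners, unless something else is named. For the bonds followed there, the bond orders are of Wiberg's kind, in the IAO basis and the charges are IAO charges.

Where do the pairs C9 and C7, and N5 and C8, stand at the start of the stretch in which the bonds change? 1% of the way along the stretch of the path in which the bonds change, the electronic energy at B3LYP-D3(BJ)/def2-SVP in the gas phase lies 9.7 kcal/mol above the complex of the two partners; C9-C7 measures 2.59 Å (bond order 0.06), N5-C8 measures 2.67 Å (0.05).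

Which place on that stretch belongs to the transition state? The transition state comes at 30% of the stretch of the path in which the bonds change.

How far have the bond changes come there? Judged by how far the bond changes have come at the transition state, 24% on average (under 40% early, over 60% late), the transition state is early; the per cent of the stretch says where it lies on the way, which is another measure.

How high is the barrier? The calculation finds a 15.3 kcal/mol barrier above the complex of the two partners, in electronic energy at B3LYP-D3(BJ)/def2-SVP in the gas phase. Beside it stands a 16.1 kcal/mol barrier above the complex of the two partners, in electronic energy at ωB97M-V/def2-TZVP//B3LYP-D3(BJ)/def2-SVP in the gas phase. The path has a single stage.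

What do C9-C7 and N5-C8 measure on the product side of the transition state? 75% of the way along the stretch of the path in which the bonds change, the electronic energy at B3LYP-D3(BJ)/def2-SVP in the gas phase lies 16.2 kcal/mol below the complex of the two partners; C9-C7 measures 1.70 Å (bond order 0.88), N5-C8 measures 1.88 Å (0.74).

The point at 75% of that stretch is not the path's end: its energy stands 34.8 kcal/mol above the minimum at the product end of the path. The whole step comes with a reaction energy that comes to -51.0 kcal/mol between the minima at the two ends of the path, in electronic energy at B3LYP-D3(BJ)/def2-SVP in the gas phase.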